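Notes to self on the cycloaddition `C[N-:4][N+:1]#[C:3]C(F)(F)F.N#C/[CH:6]=[CH:2]\C#N>>C[N:4]1[N:1]=[C:3](C(F)(F)F)[C@@H:6](C#N)[C@H:2]1C#N`.

Start with what sits where. In `C[N-:4][N+:1]#[C:3]C(F)(F)F` the reacting carbon C3 carries the trifluoromethyl group and is drawn with a triple bond to N1, which holds the formal positive charge. N1 is joined to N4, which holds the formal negative charge and carries a methyl group. In `N#C/[CH:6]=[CH:2]\C#N` both alkene carbons, C6 and C2, carry one hydrogen and one cyano group each, and the two cyano groups are drawn on the same side of the double bond.

The product `C[N:4]1[N:1]=[C:3](C(F)(F)F)[C@@H:6](C#N)[C@H:2]1C#N` is a five-membered ring. Its ring atoms are N4, N1, C3, C6 and C2. Getting there takes two new bonds: C3-C6 forms and N4-C2 forms. The C6-C2 bond drops to a single bond. The two cyano-bearing carbons become stereocentres in the ring, and the bond between N1 and C3 is drawn double in the product.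

Questions I want answered as I walk along the path. Where do the atoms stand at the reactant end of the stretch? Where does the transition state lie? How high is the barrier? Does the path run through one stage or several? And how far along is each new bond when it reaches the midpoint of its own change?

Conventions, stated once: the level is B3LYP-D3(BJ)/def2-SVP in the gas phase and the energies are given in electronic energy, unless something else is named; a barrier is counted from the complex of the two partners. Also, bond orders are Wiberg bond orders in the IAO basis and charges are IAO charges.

Reactant end. Look at the two gaps that must close, from the trifluoromethyl-bearing carbon to one alkene carbon and from the methyl-bearing nitrogen to the other: at 2% of the stretch of the path in which the bonds change the electronic energy at B3LYP-D3(BJ)/def2-SVP in the gas phase is 2.6 kcal/mol above the complex of the two partners, with C3-C6 at 2.66 Å (bond order 0.07), N4-C2 at 2.80 Å (0.06).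

Next thing to locate is the top of the profile. In the calculation, the transition state lies at 37% of the stretch of the path in which the bonds change. Judged by how far the bond changes have come, the transition state is early.

How high is that top? The optimised saddle point has a barrier in electronic energy above the complex of the two partners at B3LYP-D3(BJ)/def2-SVP in the gas phase that comes to 5.7 kcal/mol. A single-point energy on the same geometry gives a barrier in electronic energy above the complex of the two partners at ωB97M-V/def2-TZVP//B3LYP-D3(BJ)/def2-SVP in the gas phase that comes to 8.7 kcal/mol.

On the shape of the profile, the path has a single stage.

Now the two new bonds, each taken by itself. For the carbon-carbon one, C3-C6 reaches half of its change at 50% of the stretch of the path in which the bonds change. For the nitrogen-carbon one, N4-C2 reaches half of its change at 61% of that stretch.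

Finally the product side of the top. Look again at the same two distances and their bond orders, and at where the energy now stands relative to the complex: at 74% of the stretch of the path in which the bonds change the electronic energy at B3LYP-D3(BJ)/def2-SVP in the gas phase is 15.7 kcal/mol below the complex of the two partners, with C3-C6 at 1.71 Å (bond order 0.83), N4-C2 at 2.02 Å (0.63).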